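At the reactant end of the path stands `Brc1ccc[c:5]([N+:4]#[C-:7])c1`. A benzene ring carries a bromine atom and an isocyanide group, and the two ring carbons that bear them are separated by one ring carbon with a hydrogen on it. Ring atom C5 is bonded to N4 of the group, and C7 is the terminal carbon, bonded to N4 alone. N4 carries a formal positive charge and C7 a formal negative charge. The product end of the path holds `Brc1ccc[c:5]([C:7]#[N:4])c1`. The ring and the bromine atom are drawn as before, but now C7 is the atom bonded to C5, N4 is the terminal atom, bonded to C7 alone, and neither carries a formal charge. The two atoms of the group are joined to each other in both drawings; what is exchanged is their contact with the ring. One bond forms and one breaks: C5-C7 is the new bond, and C5-N4 is lost. As drawn, from left to right, this step is a rearrangement of an isocyanide to a nitrile.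

Several questions are open. How high does the energy stand at the transition state? Where on the path does that transition state lie? At what point along the path does each of the two bonds reach the midpoint of its change, and do they change in a single stretch or apart? What separates the two ends of the path in energy?

To follow the atoms, bond lengths and bond orders are needed, with the energy alongside them. The charges are IAO charges and the bond orders are of Wiberg's kind, in the IAO basis. What follows is electronic energy at B3LYP-D3(BJ)/def2-SVP in the gas phase wherever nothing else is named, with each barrier counted from the minimum at the reactant end of the path.

C5 holds the eye along the path: its distance to C7 and its distance to N4 are the two lengths to read. 26% into the stretch of the path in which the bonds change, the electronic energy at B3LYP-D3(BJ)/def2-SVP in the gas phase stands at 31.5 kcal/mol above the minimum at the reactant end of the path; C5-C7 is 2.02 Å long (bond order 0.20), C5-N4 is 1.49 Å long (0.86).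

Next in view is the saddle point of the path. The transition state comes at 62% of the stretch of the path in which the bonds change, and judged by how far the bond changes have come, the transition state is late. Its height is the next thing to read. The step carries a barrier in electronic energy above the minimum at the reactant end of the path at B3LYP-D3(BJ)/def2-SVP in the gas phase that comes to 42.3 kcal/mol, and right beside it stands a barrier in electronic energy above the minimum at the reactant end of the path at ωB97M-V/def2-TZVP//B3LYP-D3(BJ)/def2-SVP in the gas phase that comes to 37.3 kcal/mol.

Attention now turns from the energy to the two bonds, each with its own course along the stretch. C5-C7 is half changed at 54% of the stretch of the path in which the bonds change, and C5-N4 is half changed at 57% of that stretch. As for the shape of the change, along the path the bonds change in one stage.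

At the far side of the stretch the same two distances are read again. How much bond order remains between C5 and N4 there, and how much stands between C5 and C7? 98% into the stretch of the path in which the bonds change, the electronic energy at B3LYP-D3(BJ)/def2-SVP in the gas phase stands at 22.0 kcal/mol above the minimum at the reactant end of the path; C5-C7 is 1.49 Å long (bond order 0.99), C5-N4 is 2.20 Å long (0.06).

At 98% of that stretch the path is not yet at its end: the energy there lies 41.1 kcal/mol above the minimum at the product end of the path. The calculation gives for the step a reaction energy in electronic energy between the minima at the two ends of the path at B3LYP-D3(BJ)/def2-SVP in the gas phase that comes to -19.1 kcal/mol.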